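Which bonds change when this sulfine meets this alkyne, and what sits on the atoms that react?

Take the drawing first, and read the groups off the reacting atoms: `CC(C)/[CH:3]=[S+:4]/[O-:2].Fc1ccccc1[C:8]#[CH:7]>>CC(C)[C@H:3]1[S:4][O:2][C:8](c2ccccc2F)=[CH:7]1`. As drawn, from left to right, this step is a 1,3-dipolar cycloaddition of a sulfine (a thiocarbonyl oxide) to an alkyne. This sulfine has two forms, and this step starts from the one with the larger group on carbon across from the oxygen; its barrier and reaction energy count from that form alone.

Start with the sulfine. C3 carries one hydrogen and an isopropyl group, and it is double-bonded to S4. The formal positive charge stands on S4, which is also bonded to O2, and the formal negative charge stands on O2. Now the alkyne. Its triple bond joins C7, the terminal carbon with its hydrogen, to C8, which bears a phenyl ring. That ring has a fluorine on the ring carbon next to the one bonded to C8.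

Two bonds form. C3-C7 joins the sulfine carbon to the alkyne carbon with the hydrogen, and O2-C8 joins the oxygen to the alkyne carbon with the aryl group. C3-S4 drops to a single bond. C7-C8, a triple bond in the alkyne, is a double bond in the product. The ring of the product has five members: one sulfur, one oxygen and three carbons. In the product, S4 and O2 have no formal charge, and C3 is a stereocentre bearing a hydrogen, the isopropyl group, S4 and C7.

Every barrier here is an electronic energy at B3LYP-D3(BJ)/def2-SVP; the structures are the gas-phase ones throughout, and a solvent model is laid on them in single-point calculations; the zero of every barrier is the separated molecules. From the gas phase to a conductor-like polarizable continuum model of acetonitrile this step's barrier goes from 9.4 kcal/mol to 10.8 kcal/mol: a change of +1.4 kcal/mol. With 695 steps of this class counted, the shifts centre on a median of +3.1 kcal/mol, with eight of ten inside +1.5 kcal/mol to +4.2 kcal/mol; this step belongs to those counted and lies below that span. Where a further step of this class comes in, the class's rule gives that step's barrier in the conductor-like model of acetonitrile as the one in the gas phase plus 3.1 kcal/mol; the margin that goes with the estimate is 1.6 kcal/mol, the farthest that the span runs from its median; the margin is as wide as the shift scatters in the class and says nothing of a model's accuracy; at 1.6 kcal/mol the margin is over half of the median's 3.1 kcal/mol: the rule says which way the barrier shifts rather than how far. For the step at hand, 9.4 kcal/mol plus 3.1 kcal/mol gives 12.5 kcal/mol, while the conductor-like model of acetonitrile gives 10.8 kcal/mol, so that 1.7 kcal/mol lies between the two, outside the margin; had nothing been added, only 1.4 kcal/mol would lie between the two: this step is served better without the rule. A basis as small as def2-SVP describes oxidised sulfur poorly. On the same geometries the more reliable ωB97M-V/def2-TZVP gives this step a gas-phase barrier of 20.6 kcal/mol.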